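Start with the ring of five reacting atoms at the transition state, and read its members off the reaction: `C/[N+:6]([CH2-:8])=[CH:3]/C.C[C:2]#[C:1]Br>>C[N:6]1[CH2:8][C:1](Br)=[C:2](C)[C@@H:3]1C`. Which atoms are they? You have C8, N6 and C3 from the charged partner, `[CH2-]/[N+](C)=C\C`, and C1 and C2 from the alkyne partner, `CC#CBr`.

Take the charged partner atom by atom. C8 is a methylene end with a formal negative charge. N6 carries the formal positive charge and a methyl group, and it is joined to C8 by a single bond and to C3 by a double bond. C3 holds one hydrogen and a methyl group. So you are looking at a chain of three atoms, C8, N6 and C3, with a carbon at each end.

Now the alkyne. C1 and C2 are joined by a triple bond; C1 carries the bromine and C2 carries a methyl group.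

How can the two partners join? The chain offers two ends and the triple bond offers two carbons, so two bonds must form to close a ring. The product tells you which ends meet: `C[C:2]1=[C:1](Br)[CH2:8][N:6](C)[C@H:3]1C`. Read it round the ring: N6, C8, C1, C2, C3, and back to N6. This product ring has five atoms as drawn. So C3-C2 forms and C8-C1 forms: the methylene carbon ends up on the carbon with the bromine, and the alkyne carbon with the methyl group ends up on C3.

What happens to the old bonds? C3-N6 drops to a single bond, and C2-C1 drops to a double bond, the one double bond in the ring as drawn. C3 now holds four single bonds, to N6, C2, its hydrogen and its methyl group, and it is a stereocentre as drawn. Both formal charges are gone from the product: N6 is a neutral nitrogen with three single bonds.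

No structure was relaxed in a solvent: each number there rests on single points at the gas-phase geometries and is set against the gas phase; energies are electronic, at B3LYP-D3(BJ)/def2-SVP, the barrier counted from the complex of the two partners; 0.5 kcal/mol or less counts as about the same.

For this ring closure the calculation finds a barrier of 4.3 kcal/mol in the gas phase.

In the conductor-like model acetonitrile raises the barrier by 0.3 kcal/mol and toluene raises it by 0.2 kcal/mol: both count as about the same as in the gas phase.

In SMD acetonitrile raises the barrier by 0.1 kcal/mol and toluene lowers it by 0.1 kcal/mol: both count as about the same as in the gas phase.

For each solvent the two continuum models, the conductor-like one and SMD, give barriers within 0.5 kcal/mol of each other.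

By charge is meant the IAO charge.

As drawn, the labelled atoms are N6, the carbons C3 and C8 on either side of it, and the alkyne carbons C1 and C2; at them C3-C2 and C8-C1 form, C3-N6 drops to a single bond and C2-C1 drops to a double bond.

The labelled atoms bear about as much charge, whatever its sign, at the transition state as at the reactant end of the path.

Take 100 steps computed alike whose labelled atoms bear about as much charge, signs aside, at the transition state: acetonitrile in the conductor-like model lowers the barrier in 51 of them, leaves it about the same in 33 and raises it in 16; this step is among the 33 with about the same barrier; in SMD acetonitrile leaves this step's barrier about the same.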